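Let us start with what stands on the board. The reaction as drawn is `Fc1ccccc1[C:9]#[N+:2][S-:7].C[C:8]#[C:4]CO>>C[c:8]1[s:7][n:2][c:9](-c2ccccc2F)[c:4]1CO`. In the first molecule, C9 carries an ortho-fluorophenyl ring and a triple bond to N2, and N2 bears a formal plus charge beside S7, which bears a formal minus charge. On the alkyne, C8 carries a methyl group and C4 a hydroxymethyl group, and neither alkyne carbon has a hydrogen. Two bonds must form, C9-C4 and S7-C8. The hydroxymethyl carbon C4 goes to C9, and the methyl carbon C8 goes to S7. Our product has a five-membered ring. As drawn, from left to right, this step is a 1,3-dipolar cycloaddition of a nitrile sulfide to an alkyne.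

What would one expect from these structures alone? The forecaster reasoned that a nitrile sulfide was a fragile dipole with a weak carbon-nitrogen-sulfur pi system. Such a dipole should be very willing to react, and that willingness should keep its barrier down. The forecaster expected the alkyl groups at both ends of the triple bond to raise the barrier somewhat. The ortho-fluorophenyl group would be mostly a spectator. The forecaster reasoned that two weak pi bonds would be traded for two sigma bonds and an aromatic ring, and it expected a strongly negative reaction energy.

Now, how high is the saddle point? Barriers are counted from the separated molecules; unless something else is named they are given in electronic energy, in the gas phase, at ωB97M-V/def2-TZVP//B3LYP-D3(BJ)/def2-SVP. The calculation gives a 12.2 kcal/mol barrier in electronic energy above the separated molecules at ωB97M-V/def2-TZVP//B3LYP-D3(BJ)/def2-SVP in the gas phase. The blind forecast of 14.0 kcal/mol for the barrier in electronic energy above the separated molecules at ωB97M-V/def2-TZVP//B3LYP-D3(BJ)/def2-SVP in the gas phase came out 1.8 kcal/mol too high, which counts as a hit.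

Next we ask where the count begins. The two partners form a complex at the reactant end of the path. From there the climb comes out as an 18.5 kcal/mol barrier in electronic energy above the complex of the two partners at ωB97M-V/def2-TZVP//B3LYP-D3(BJ)/def2-SVP in the gas phase. We can compare the two starting points for the method that made the structures as well. Counted from the complex of the two partners the barrier in electronic energy at B3LYP-D3(BJ)/def2-SVP in the gas phase is 7.9 kcal/mol higher than counted from the separated molecules. One caution: in a basis of this size each partner borrows the other's basis functions once the two are close, which lowers the complex and the transition state by a few kcal/mol against the separated molecules (basis-set superposition).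

Let us now turn to the method and leave the structures alone. Keeping the structures of the saddle point and of the minima on both sides as B3LYP-D3(BJ)/def2-SVP gave them, the barrier in electronic energy above the separated molecules in the gas phase is 8.2 kcal/mol at B3LYP-D3(BJ)/def2-SVP, 8.0 kcal/mol at PBE0-D3(BJ)/def2-SVP, 10.5 kcal/mol at PBE0-D3(BJ)/def2-TZVP, 13.8 kcal/mol at ωB97X-D/6-311+G(d,p) and 12.2 kcal/mol at ωB97M-V/def2-TZVP. We can take these one at a time. In electronic energy in the gas phase, the change from B3LYP-D3(BJ)/def2-SVP to PBE0-D3(BJ)/def2-SVP//B3LYP-D3(BJ)/def2-SVP moves the barrier, counted from the separated molecules, by 0.2 kcal/mol, which counts as about the same. Next, in electronic energy in the gas phase, the change from B3LYP-D3(BJ)/def2-SVP to PBE0-D3(BJ)/def2-TZVP//B3LYP-D3(BJ)/def2-SVP raises the barrier, counted from the separated molecules, by 2.3 kcal/mol. And for the third comparison, in electronic energy in the gas phase, the change from B3LYP-D3(BJ)/def2-SVP to ωB97X-D/6-311+G(d,p)//B3LYP-D3(BJ)/def2-SVP raises the barrier, counted from the separated molecules, by 5.5 kcal/mol.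

Where does the step lead? The calculation finds a reaction energy of -87.2 kcal/mol in electronic energy between the separate, relaxed molecules of the two sides at ωB97M-V/def2-TZVP//B3LYP-D3(BJ)/def2-SVP in the gas phase. The blind forecast of -68.0 kcal/mol for the reaction energy in electronic energy between the separate, relaxed molecules of the two sides at ωB97M-V/def2-TZVP//B3LYP-D3(BJ)/def2-SVP in the gas phase came out 19.2 kcal/mol too high. Beside it we write a reaction energy of -81.0 kcal/mol in electronic energy between the minima at the two ends of the path at ωB97M-V/def2-TZVP//B3LYP-D3(BJ)/def2-SVP in the gas phase. The board also takes a reaction energy of -72.5 kcal/mol in electronic energy between the minima at the two ends of the path at B3LYP-D3(BJ)/def2-SVP in the gas phase.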